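The azimine `C/[N:4]=[N+:9](\C)[N-:3]c1cc(F)cc(F)c1` carries a methyl group on each of N4 and N9, and N3 bears a phenyl ring with fluorine atoms at both positions meta to the attachment point. The alkyne `C[C:7]#[CH:6]` carries a methyl group on C7 and a hydrogen atom on C6. The product as drawn is `C[N:4]1[N:9](C)[N:3](c2cc(F)cc(F)c2)[CH:6]=[C:7]1C`. The step drawn here, read from left to right, is a 1,3-dipolar cycloaddition of an azimine to an alkyne. The three nitrogen atoms of the azimine form an open chain with N9 at its centre; N9 bears the formal positive charge, N3 bears the formal negative charge, and N4-N9 is drawn as a double bond. The ends of that chain, N4 and N3, are the atoms that bind the alkyne. Two bonds form: N4-C7 joins the methyl-bearing nitrogen end to the methyl-bearing alkyne carbon, and N3-C6 joins the aryl-bearing nitrogen end to the alkyne carbon that holds the hydrogen atom. N4-N9 drops to a single bond. C7-C6, drawn triple in the alkyne, is drawn double in the product. The product carries no formal charge, and its five-membered ring consists of N4, N9, N3, C6 and C7. No structure was relaxed in a solvent model: each such model acts on the gas-phase geometries as they are; a barrier is counted from the separated molecules; barriers are told in electronic energy, at B3LYP-D3(BJ)/def2-SVP. This step's barrier stands at 9.9 kcal/mol in the gas phase and at 12.1 kcal/mol in a conductor-like polarizable continuum model of toluene, a shift of +2.2 kcal/mol with the change of medium. With 406 steps of this class counted, this change of medium moves the barrier by +2.0 kcal/mol in the median; +0.8 kcal/mol to +3.3 kcal/mol covers eight of ten steps; this step, itself counted, lies within that span. As for a further step of this class, to get the barrier in the conductor-like model of toluene, add 2.0 kcal/mol to the one in the gas phase; the margin on that is 1.3 kcal/mol (so far does the span reach from its median); the margin tells how well the one medium's barrier can stand in for the other's, nothing on the continuum model's accuracy; the margin of this class is larger than half of its median shift (1.3 kcal/mol against 2.0 kcal/mol): in eight of ten counted steps the barrier shifts the same way, by +0.8 kcal/mol at one end and +3.3 kcal/mol at the other. Worked through for this step, 9.9 kcal/mol plus 2.0 kcal/mol equals 11.9 kcal/mol; computed in the conductor-like model of toluene, the barrier is 12.1 kcal/mol; the gap, 0.2 kcal/mol, lies inside the margin; the barrier in the gas phase, left as it is, lies 2.2 kcal/mol from the value computed in the conductor-like model of toluene.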